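The question is how high the barrier of the step below lies, and how that figure depends on the way it is quoted: `CO[C:6]1=[C:7](O[Si](C)(C)C)[CH2:3][S:4](=O)(=O)[CH2:2]1>>CO[C:6]([C:7](O[Si](C)(C)C)=[CH2:3])=[CH2:2].O=[S:4]=O`

The reactant is a five-membered ring. S4 carries two oxygens and sits between the methylene carbons C2 and C3. C6, next to C2, bears the methoxy group, and C7, next to C3, bears the trimethylsilyloxy group. Neither group stands on a carbon bonded to S4. As drawn, C2-S4 and C3-S4 break. C3-C7 rises to a double bond, C6-C2 rises to a double bond, and C7-C6 drops to a single bond. The products are `C=C(OC)C(=C)O[Si](C)(C)C` and `O=S=O`. The step drawn here, read from left to right, is a cheletropic loss of sulfur dioxide from a 3-sulfolene to a diene.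

From the structures, the forecaster reasoned that the loss of two carbon-sulfur bonds would be only partly repaid. The repayment would come from one new pi bond in the diene and a stronger sulfur-oxygen system in the departing fragment. So the forecaster expected the electronic reaction energy to be uphill. The two oxygen groups should change that energy only a little, perhaps making it less uphill than for the bare ring. For the barrier, the forecaster pictured both carbon-sulfur bonds stretching roughly symmetrically in a single transition state. The forecaster judged that the step would need sustained heating. The oxygen groups were expected to lower the barrier a little relative to the bare ring.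

For the numbers that follow, energies are given in electronic energy at ωB97M-V/def2-TZVP//B3LYP-D3(BJ)/def2-SVP in the gas phase, unless something else is named, and a barrier is counted from the reactant at its lowest located minimum. The calculation gives a 30.4 kcal/mol barrier in electronic energy above the reactant at its lowest located minimum at ωB97M-V/def2-TZVP//B3LYP-D3(BJ)/def2-SVP in the gas phase. The blind forecast of 35.0 kcal/mol for the barrier in electronic energy above the reactant at its lowest located minimum at ωB97M-V/def2-TZVP//B3LYP-D3(BJ)/def2-SVP in the gas phase came out 4.6 kcal/mol too high.

The next variable is the level of theory, with the geometries kept. On the geometries optimised at B3LYP-D3(BJ)/def2-SVP, the saddle point's and those of the minima on both sides, the barrier in electronic energy above the reactant at its lowest located minimum in the gas phase comes to 15.9 kcal/mol at B3LYP-D3(BJ)/def2-SVP, 21.6 kcal/mol at B3LYP-D3(BJ)/def2-TZVP, 25.7 kcal/mol at M06-2X/6-31G(d), 24.7 kcal/mol at ωB97X-D/def2-SVP and 30.4 kcal/mol at ωB97M-V/def2-TZVP. Each of the other levels can also be set against the level of the geometry. Set against B3LYP-D3(BJ)/def2-SVP, B3LYP-D3(BJ)/def2-TZVP//B3LYP-D3(BJ)/def2-SVP raises the barrier, counted from the reactant at its lowest located minimum, by 5.7 kcal/mol, both in electronic energy in the gas phase. Likewise, set against B3LYP-D3(BJ)/def2-SVP, ωB97X-D/def2-SVP//B3LYP-D3(BJ)/def2-SVP raises the barrier, counted from the reactant at its lowest located minimum, by 8.8 kcal/mol, both in electronic energy in the gas phase. Next, set against B3LYP-D3(BJ)/def2-SVP, M06-2X/6-31G(d)//B3LYP-D3(BJ)/def2-SVP raises the barrier, counted from the reactant at its lowest located minimum, by 9.8 kcal/mol, both in electronic energy in the gas phase.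

The medium comes last, through two continuum models for each of two solvents. Going from the gas phase to a conductor-like polarizable continuum model of acetonitrile at B3LYP-D3(BJ)/def2-SVP, in electronic energy, moves the barrier, counted from the reactant at its lowest located minimum, by 0.2 kcal/mol, which counts as about the same; going from the gas phase to the SMD (solvation model based on density) continuum model of acetonitrile at B3LYP-D3(BJ)/def2-SVP, in electronic energy, moves the barrier, counted from the reactant at its lowest located minimum, by 0.1 kcal/mol, which counts as about the same. For the other solvent, going from the gas phase to a conductor-like polarizable continuum model of toluene at B3LYP-D3(BJ)/def2-SVP, in electronic energy, moves the barrier, counted from the reactant at its lowest located minimum, by 0.3 kcal/mol, which counts as about the same; going from the gas phase to the SMD (solvation model based on density) continuum model of toluene at B3LYP-D3(BJ)/def2-SVP, in electronic energy, moves the barrier, counted from the reactant at its lowest located minimum, by 0.0 kcal/mol, which counts as about the same.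

What remains is where the step leads. The path closes with a reaction energy in electronic energy between the minima at the two ends of the path at B3LYP-D3(BJ)/def2-SVP in the gas phase that comes to -7.9 kcal/mol. The same path also has a reaction energy in electronic energy between the minima at the two ends of the path at ωB97M-V/def2-TZVP//B3LYP-D3(BJ)/def2-SVP in the gas phase that comes to 7.7 kcal/mol. The step ends with a reaction energy in electronic energy between the separate, relaxed molecules of the two sides at ωB97M-V/def2-TZVP//B3LYP-D3(BJ)/def2-SVP in the gas phase that comes to 11.8 kcal/mol. The blind forecast of 16.0 kcal/mol for the reaction energy in electronic energy between the separate, relaxed molecules of the two sides at ωB97M-V/def2-TZVP//B3LYP-D3(BJ)/def2-SVP in the gas phase came out 4.2 kcal/mol too high.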